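`[CH:4]#[N+:2][NH-:8].C=CC[CH:3]=[CH2:5]`

Two bonds have to be made, C4-C3 and N8-C5, and none breaks outright in the reaction as drawn: `[CH:4]#[N+:2][NH-:8].C=CC[CH:3]=[CH2:5]>>C=CC[C@@H:3]1[CH:4]=[N:2][NH:8][CH2:5]1`. As drawn, from left to right, this step is a 1,3-dipolar cycloaddition of a nitrile imine to an alkene. On the left, the nitrile imine is a chain of three heavy atoms: C4 carries one hydrogen and is triple-bonded to N2, which has a formal positive charge, and N2 is bonded to N8, which carries one hydrogen and a formal negative charge. The other molecule is a diene, two terminal double bonds joined through one methylene group. C3 and C5 are the ends of one of those double bonds: C3 carries one hydrogen and the allyl group, and C5 is a methylene end. On the right stands one neutral molecule, a pyrazoline, a five-membered ring with two adjacent nitrogens. C4-N2 is a double bond there, where it was triple, and C3-C5 drops to a single bond. C3 is a stereocentre, drawn as one configuration, and C5 is a ring methylene between C3 and N8. The energies are electronic, in the gas phase; both levels are run on one set of geometries, from B3LYP-D3(BJ)/def2-SVP; by reaction energy is meant the difference between the separate, relaxed molecules of the two sides. This step's reaction energy is -62.9 kcal/mol at B3LYP-D3(BJ)/def2-SVP and -67.8 kcal/mol at ωB97M-V/def2-TZVP; the shift is -4.9 kcal/mol. Over 323 counted steps of this class, the median shift is -5.1 kcal/mol, with eight of ten between -6.4 kcal/mol and -2.9 kcal/mol; among those counted, this step lies inside that span. With a further step of this class in hand, the reaction energy at ωB97M-V/def2-TZVP is estimated as the one at B3LYP-D3(BJ)/def2-SVP less 5.1 kcal/mol, give or take 2.2 kcal/mol (how far that span reaches from its median); what the margin covers is the shift's spread among the counted steps, not the error of either level. This step by the rule: -62.9 kcal/mol less 5.1 kcal/mol comes to -68.0 kcal/mol, where ωB97M-V/def2-TZVP gives -67.8 kcal/mol; the difference, 0.2 kcal/mol, is inside the margin.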